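Notes to self: one saddle point, several numbers. The reaction as drawn is `O=[C:9]=[C:3](F)F.c1cc([C:2]#[CH:1])co1>>O=[C:9]1[C:3](F)(F)[C:2](c2ccoc2)=[CH:1]1`. C3 carries two fluorine atoms and is double-bonded to C9, which carries the oxygen. C2, one end of the triple bond, carries the furan ring through a ring carbon, and C1, the other end, carries a hydrogen. Two bonds form, C3-C2 and C9-C1. C3-C9 drops to a single bond, and C1-C2 drops from a triple to a double bond. The product has a four-membered ring, the two fluorine atoms sit on a ring carbon next to the carbonyl carbon, and the furan ring stays intact on the ring's double bond.

The step drawn here, read from left to right, is a [2+2] cycloaddition of a ketene with an alkyne to a cyclobutenone.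

What do I actually mean when I write down the barrier of this step? How high does the saddle point stand above the two separated molecules, and does that height stay where it is when the kind of energy changes? Which entry goes with which conditions?

Convention for these notes, before any number: unless something else is named, an energy here is an electronic energy at ωB97M-V/def2-TZVP on geometries from B3LYP-D3(BJ)/def2-SVP in the gas phase and a barrier is counted from the separated molecules. On that footing, the calculation places the saddle point at a 5.5 kcal/mol barrier above the separated molecules, in electronic energy at ωB97M-V/def2-TZVP//B3LYP-D3(BJ)/def2-SVP in the gas phase. This is the bottom rung of the ladder. Every entry from here on belongs to the same saddle point, and each rung changes the kind of energy.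

The next rung is a 6.0 kcal/mol barrier above the separated molecules, in electronic energy with zero-point energy at ωB97M-V/def2-TZVP//B3LYP-D3(BJ)/def2-SVP in the gas phase. Then comes a 5.7 kcal/mol barrier above the separated molecules, in enthalpy at ωB97M-V/def2-TZVP//B3LYP-D3(BJ)/def2-SVP in the gas phase. The rung after that is a 17.3 kcal/mol barrier above the separated molecules, in free energy (harmonic, 1 atm) at ωB97M-V/def2-TZVP//B3LYP-D3(BJ)/def2-SVP in the gas phase. Changing the treatment of the low modes gives an 18.5 kcal/mol barrier above the separated molecules, in free energy (low modes after Grimme, 1 atm) at ωB97M-V/def2-TZVP//B3LYP-D3(BJ)/def2-SVP in the gas phase.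

Two entries remain, and they change the standard state. A standard state is the reference concentration at which a free energy is quoted, and for a dissolved species that reference is a fixed molarity and a gas pressure plays no part. With that reference, the harmonic entry becomes a 15.4 kcal/mol barrier above the separated molecules, in free energy (harmonic, 1 M) at ωB97M-V/def2-TZVP//B3LYP-D3(BJ)/def2-SVP in the gas phase. The Grimme entry becomes a 16.6 kcal/mol barrier above the separated molecules, in free energy (low modes after Grimme, 1 M) at ωB97M-V/def2-TZVP//B3LYP-D3(BJ)/def2-SVP in the gas phase.

Last question: where does the step lead? The path has a reaction energy of -72.5 kcal/mol between the minima at the two ends of the path, in electronic energy at ωB97M-V/def2-TZVP//B3LYP-D3(BJ)/def2-SVP in the gas phase. It also has a reaction energy of -71.1 kcal/mol between the minima at the two ends of the path, in electronic energy at B3LYP-D3(BJ)/def2-SVP in the gas phase.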